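`[Rh+2:5]<-1<-2<-3<-4(<-[c]5(C)[c-]1(C)[c]2(C)[c]4(C)[c]35C)([O:6]C(=[O:2])C)<-[n:1]1c(OCC(=O)O)c(C#N)c(nc1-c1c2c(cc[cH:4]1)cccc2)C>>[Rh+2:5]<-1<-2<-3<-4<-5([c:4]6c(c7c(cc6)cccc7)-c6nc(C)c(c(OCC(O)=O)[n:1]56)C#N)(<-[c]5([c-]4([c]1([c]3([c]52C)C)C)C)C)<-[O:6]=C(C)[OH:2]` A neural network potential named OrbMol v2 provided both energies and geometries. I walk in from the free acid at the tail. A methylene links it to an ether oxygen, and that oxygen sits on a six-membered ring with two nitrogens. The ring also carries a nitrile and a methyl. The acid and the nitrile carry no labels, and I leave them behind. One ring nitrogen, N1, lends electrons to Rh5. The carbon beside N1 holds a naphthalene, and one neighbour of the attached naphthalene carbon is C4, which bears H4. Now I am at the metal. The ligands of Rh5 at the start include pentamethylcyclopentadienyl and acetate. The system bears a single positive charge, and the counterion was left out. The acetate reaches Rh5 through O6, and its other oxygen, O2, hangs free. The step is a carbon-hydrogen cleavage at rhodium in which a bound carboxylate takes the hydrogen. By the drawing, Rh5-C4 and H4-O2 form, and C4-H4 breaks. A five-membered ring through Rh5, N1 and C4 closes, and O6 stays on the metal as an oxygen of acetic acid.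

Is C4 already within reach of the metal at the start? At the start C4 touches Rh5, though no bond is drawn. Rh5-C4 goes from 2.60 Å before the step to 2.22 Å in the transition state and to 2.03 Å after the step. How far along is the hydrogen at the saddle point? Before the step C4-H4 is 1.08 Å, at the saddle point 1.34 Å. At the transition state H4-O2 is 1.31 Å, after the step 0.98 Å. The angle C4-H4-O2 is 165° at the saddle. Do the other holds on the metal keep their place? Rh5-N1 is 2.13 Å before the step, 2.11 Å at the saddle point and 2.08 Å after the step. At the saddle point Rh5-O6 reads 2.10 Å; it is 2.05 Å before the step and 2.17 Å after the step. What does the new ring look like at its corner on Rh5? At the transition state the angle N1-Rh5-C4 is 76°, after the step 77°.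

How much does the step cost, and where does it end? I turn to the energies. OrbMol v2 imitates ωB97M-V/def2-TZVPD, and a small network taught at that level on like steps corrected the electronic energies. Opening the carboxylate chelate comes before this step and is not in the barrier. The scale is gas-phase electronic energy, from the starting form. I read off a climb of 7.6 kcal/mol to the saddle point. One initial conformer underlies the barrier. The second minimum sits 8.3 kcal/mol below the first. The electronic energies include no zero-point energy, while a hydrogen moves in this step.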